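Bonds to make and break in `CC(=O)/[CH:2]=[CH:4]\[CH2:8][O:6][C:7](C(F)(F)F)=[NH:3]>>CC(=O)[C@@H:2]([CH:4]=[CH2:8])[NH:3][C:7](C(F)(F)F)=[O:6]`: N3-C2 forms and O6-C8 breaks. Reading the reactant, the atoms that matter run as a chain: N3, C7, O6, C8, C4, C2. N3 is double-bonded to C7, which also carries the trifluoromethyl group, and O6 links C7 to the methylene end C8. C2 holds the carbonyl group and is double-bonded to C4. On the product side C7-O6 rises to a double bond, C8-C4 rises to a double bond, N3-C7 drops to a single bond and C4-C2 drops to a single bond.

As drawn, from left to right, this step is a [3,3]-sigmatropic rearrangement of an allylic imidate to an amide (the Overman type).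

Note for later: the saddle point and the minima on both sides were optimised at B3LYP-D3(BJ)/def2-SVP, and every other level here is a single point on those structures. At the saddle point the reacting atoms form a ring of six atoms, a chair.

What is open: how high is the barrier, what is the energy of the step from end to end, and how far do those two numbers differ from one level to another?

Unless something else is named, an energy here is an electronic energy at B3LYP-D3(BJ)/def2-SVP in the gas phase and a barrier is counted from the reactant at its lowest located minimum. For this step the calculation gives a barrier that comes to 34.9 kcal/mol in electronic energy above the reactant at its lowest located minimum at B3LYP-D3(BJ)/def2-SVP in the gas phase. For its two ends, the result is a reaction energy of -17.2 kcal/mol in electronic energy between the reactant and the product, each at its lowest located minimum at B3LYP-D3(BJ)/def2-SVP in the gas phase.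

Basis set next, with the functional kept. These single points yield a barrier that comes to 35.2 kcal/mol in electronic energy above the reactant at its lowest located minimum at B3LYP-D3(BJ)/def2-TZVP//B3LYP-D3(BJ)/def2-SVP in the gas phase. The two ends of the step come out with a reaction energy of -16.3 kcal/mol in electronic energy between the reactant and the product, each at its lowest located minimum at B3LYP-D3(BJ)/def2-TZVP//B3LYP-D3(BJ)/def2-SVP in the gas phase. From B3LYP-D3(BJ)/def2-SVP to B3LYP-D3(BJ)/def2-TZVP//B3LYP-D3(BJ)/def2-SVP the barrier, counted from the reactant at its lowest located minimum, moves by 0.3 kcal/mol: the two values count as about the same; both barriers are in electronic energy in the gas phase.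

Now the functional changes and the original basis set comes back. Here the saddle point stands at a barrier that comes to 38.7 kcal/mol in electronic energy above the reactant at its lowest located minimum at PBE0-D3(BJ)/def2-SVP//B3LYP-D3(BJ)/def2-SVP in the gas phase. For the two ends, this set of single points has a reaction energy of -18.4 kcal/mol in electronic energy between the reactant and the product, each at its lowest located minimum at PBE0-D3(BJ)/def2-SVP//B3LYP-D3(BJ)/def2-SVP in the gas phase. From B3LYP-D3(BJ)/def2-SVP to PBE0-D3(BJ)/def2-SVP//B3LYP-D3(BJ)/def2-SVP the barrier, counted from the reactant at its lowest located minimum, rises by 3.8 kcal/mol; both barriers are in electronic energy in the gas phase.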